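`C/[N:7]=[N+:2](\C)[N-:9]C(=O)C(F)(F)F.C[CH:6]=[CH2:1]>>C[N:7]1[N:2](C)[N:9](C(=O)C(F)(F)F)[CH2:1][C@H:6]1C`

`C/[N:7]=[N+:2](\C)[N-:9]C(=O)C(F)(F)F.COC(=O)O[CH:6]=[CH2:1]>>COC(=O)O[C@@H:6]1[N:7](C)[N:2](C)[N:9](C(=O)C(F)(F)F)[CH2:1]1`

One class holds both reactions shown: taken from left to right as drawn, either one is a 1,3-dipolar cycloaddition of an azimine to an alkene.

One change separates the two reactions: the group on C6 is methyl in the methyl member and methoxycarbonyloxy in the methoxycarbonyloxy member. Left-hand side, both members: two separate molecules. One is the azimine, a chain of N7, N2 and N9 with a double bond N7-N2, a positive formal charge on N2 and a negative one on N9. N7 and N2 each carry a methyl group, and N9 carries a trifluoroacetyl group. The other molecule is the alkene, with a double bond C6-C1 and C1 as its methylene end. Right-hand side, both members: one molecule, built around a ring. That ring has five atoms, three nitrogens and two carbons. New on the right-hand side are the bonds N7-C6 and N9-C1. No bond is broken outright: N7-N2 drops to a single bond, C6-C1 drops to a single bond, and the formal charges on N2 and N9 are gone. Now the varied group. It sits on C6 on both sides, directly on an atom whose bonds change. On the right-hand side, C6 is the ring carbon bonded to N7 and C1. In the methyl member the group's carbon is bonded to C6; in the methoxycarbonyloxy member an oxygen of the group is.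

Gas phase and electronic energy are common to the four reaction energies; right-hand side less left-hand side, taken between the separate, relaxed molecules of the two sides: that is either member's reaction energy; the structures of reactants and products were optimised once, at B3LYP-D3(BJ)/def2-SVP, and both levels use them; lower means further towards the negative; at 1.0 kcal/mol or less apart, two reaction energies are too close to call. At B3LYP-D3(BJ)/def2-SVP, -44.8 kcal/mol is computed as the reaction energy of the methyl member, -52.9 kcal/mol as that of the methoxycarbonyloxy member; the methoxycarbonyloxy member's reaction energy is the lower of the two, by 8.1 kcal/mol. At ωB97M-V/def2-TZVP the methyl member shows a reaction energy of -45.6 kcal/mol, the methoxycarbonyloxy member one of -53.5 kcal/mol: the methoxycarbonyloxy member is lower in reaction energy by 7.9 kcal/mol. The methoxycarbonyloxy member's reaction energy less the methyl member's equals the energy of an exchange on paper, in which the methoxycarbonyloxy member's reaction runs forwards and the methyl member's backwards. The methyl member's reaction energy shifts by -0.8 kcal/mol between B3LYP-D3(BJ)/def2-SVP and ωB97M-V/def2-TZVP; the methoxycarbonyloxy member's shifts by -0.6 kcal/mol; the difference reads -8.1 kcal/mol at B3LYP-D3(BJ)/def2-SVP and -7.9 kcal/mol at ωB97M-V/def2-TZVP and so changes by 0.2 kcal/mol. For 289 pairs from 214 reactions of the class, signs aside, the median is 1.4 kcal/mol for a reaction energy's shift and 0.8 kcal/mol for a difference's change, and 1.4 kcal/mol bounds the change in eight pairs out of ten; 224 pairs can be ranked at B3LYP-D3(BJ)/def2-SVP, and at ωB97M-V/def2-TZVP the ranking is unchanged in 203, reversed in none and lost, as too close, in 21; this pair was itself counted. For a pair of the class that was not counted, take the difference as it stands at B3LYP-D3(BJ)/def2-SVP and use that value at ωB97M-V/def2-TZVP: eight pairs out of ten stay within 1.4 kcal/mol; of the 224 ranked pairs the ranking survives in 203; single reaction energies are shifted more, but less than twice as much: 1.4 kcal/mol against 0.8 kcal/mol in the median; the counts compare one setting with the other and give no verdict on either level. This pair's own difference changes by 0.2 kcal/mol between the two settings, within the rule's 1.4 kcal/mol; the ranking is the same both times: the methoxycarbonyloxy member lies lower at B3LYP-D3(BJ)/def2-SVP and at ωB97M-V/def2-TZVP.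

How often such an estimate holds was counted on some computed cases of the class; for further cases it may hold less often.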